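`CC(C)[N:2]1C[CH2:5]1>>CC(C)[NH+:2]1C[CH-:5]1` is the first reaction, and `C=C(C)[N:10](N)[O:6][CH3:7]>>C=C(C)[N+:10](N)([O-:6])[CH3:7]` is the second reaction. Which barrier stands higher, that of the hydrogen shift from carbon to nitrogen in the small nitrogen ring with its isopropyl group, or that of the methyl shift from oxygen to nitrogen in the open-chain compound with a methoxy group on nitrogen, and by how much in electronic energy and in free energy?

A drawing is a claim that anyone can check atom by atom, and the checking starts here. The first reaction begins with a three-membered ring made of one nitrogen and two carbons. The ring nitrogen is N2, and it carries an isopropyl group outside the ring. One ring carbon is a methylene that bears no label. The other is C5, also a methylene, and one of its hydrogens is H5. Read across the arrow, H5 changes its partner. C5-H5 breaks. N2-H5 forms. The ring survives, the unlabelled carbon keeps its hydrogens, and the isopropyl group stands where it stood. Count the bonds at N2 on the right of the arrow: the isopropyl carbon, the two ring carbons and H5. Those four bonds go with the plus charge drawn on N2. C5 now bears a minus charge and keeps one hydrogen. That pair of formal charges is what stands at the end and was absent at the start. The two charged atoms are neighbours in the ring, and the bond between them appears on both sides of the arrow.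

The second reaction has no ring. Its centre is N10, a nitrogen with three neighbours: an amino nitrogen, the oxygen O6, and the middle carbon of an isopropenyl group, which carries a terminal methylene on a carbon-carbon double bond and a methyl group. O6 in turn carries a methyl group of its own, and the carbon of that group is C7. Across the arrow, C7 changes its partner. C7-O6 breaks. C7-N10 forms. The hydrogens on C7 travel with that carbon and stay bonded to it. The double bond, the amino group and the nitrogen-oxygen bond appear on both sides of the arrow. Count the neighbours of N10 on the right: the amino nitrogen, O6, C7 and the isopropenyl carbon. Those four go with the plus charge drawn on N10, and O6, left with one neighbour, bears a minus charge.

Now lay the two drawings beside each other and sort what is shared from what is merely similar in outline. Each moves a group across one bond to a neighbouring nitrogen. Each ends with a plus charge on that nitrogen and a minus charge on the atom the group has left, and each drawing is neutral overall. The contrasts are plain too. The travelling group is a lone hydrogen in one drawing and a methyl carbon with its hydrogens in the other. The atom left behind is a ring carbon in one and an oxygen in the other. One receiving nitrogen sits in a ring and bears an isopropyl group; the other sits in an open chain and bears an amino group and an isopropenyl group. Hydrogens are spread over both drawings: on the isopropyl group and the ring carbons in one, on the two methyl groups, the terminal methylene and the amino group in the other. Every one of those contrasts stays on the table.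

Held side by side, in the first reaction a hydrogen is among the atoms whose bonds form or break, in the second reaction none is; both start from one molecule and end as one; the two are paired because their electronic barriers lie within 5.0 kcal/mol, their heavy atoms within three, they share no molecule and are not of one class.

All barriers here stand at ωB97M-V/def2-TZVP on geometries from B3LYP-D3(BJ)/def2-SVP in the gas phase; each barrier is counted from the minimum at the reactant end of the path. Temperature 298.15 K; zero-point and thermal terms from a frequency calculation at B3LYP-D3(BJ)/def2-SVP.

From electronic energy to free energy, the first reaction's barrier in kcal/mol reads 67.6 (electronic energy), 64.4 (zero-point energy added), 64.5 (enthalpy), 64.3 (free energy, harmonic, 1 atm), 64.4 (free energy, low modes after Grimme, 1 M).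

For the second reaction, in kcal/mol: 72.0 in electronic energy, 70.1 with zero-point energy, 70.0 as an enthalpy, 70.8 as a free energy (harmonic, 1 atm), 70.4 as a free energy (low modes after Grimme, 1 M).

A move of the standard state from 1 atm to 1 M changes neither free-energy barrier: one species goes in and one saddle point comes out in each reaction. What is left of the last step once the standard state is set aside, about 0.0 in the first reaction and about -0.3 kcal/mol in the second, is the low modes' treatment after Grimme.

The second reaction's barrier is the higher in both: by 4.4 kcal/mol in electronic energy and by 6.0 kcal/mol in free energy (low modes after Grimme, 1 M), a gap wider by 1.6 kcal/mol. Zero-point energy changes the first reaction's barrier less the second's by -1.3, the step to enthalpy by +0.2, the step to free energy by -1.0 and the last step by +0.5 kcal/mol; a plus raises the first reaction's barrier against the second's. The largest of the four parts is that of zero-point energy; in 74 of every 100 pairs of this kind (a hydrogen at the changing bonds in one reaction alone; both from one molecule to one) chosen as this one is, computed alike, in which one step leads at all, the same step leads. Zero-point energy shifts the first reaction's barrier by -3.2 and the second reaction's by -1.9 kcal/mol; the lower of the two steps is the first reaction's.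

The bond C5-H5 sits on the ring, at the carbon that stands directly beside N2. Counted off the drawings, the first reaction has eleven bonds to hydrogen at its start and the second ten. The first reaction has eleven modes above 2,500 cm-1 in the reactant and ten at the saddle point; the second has ten and ten; in both the first count equals the number of bonds to hydrogen atoms; the first reaction has one such mode fewer at its saddle point and one bond to hydrogen that breaks, C5-H5; the second reaction has none fewer and none that breaks. The modes above 2,500 cm-1 move the first reaction's barrier by -4.5 and the second's by -0.1 kcal/mol: the first reaction's part is the lower; all other modes together move the first's by +1.3 and the second's by -1.8 kcal/mol. As in 79 of 100 pairs of this kind, the reaction with a hydrogen among the atoms whose bonds form or break has the lower zero-point step; this share is counted over all pairs of the kind, and asks only which zero-point step is the lower. The modes above 2,500 cm-1 are the stretches of the bonds to hydrogen; in the first reaction the hydrogen whose bond breaks has no such stretch at the saddle point, and that stretch's zero-point energy comes off the barrier; the modes above 2,500 cm-1 put 4.4 kcal/mol between the two zero-point steps, and all other modes together close 3.1 kcal/mol of that gap again.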